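`FC(F)(F)[C:9]1=[CH:8][C@@H:4](C2CC2)[O:2]1>>FC(F)(F)[C:9](/[CH:8]=[CH:4]/C1CC1)=[O:2]`

`FC(F)(F)[C:9]1=[CH:8][C@@H:4](c2ccccc2)[O:2]1>>FC(F)(F)[C:9](/[CH:8]=[CH:4]/c1ccccc1)=[O:2]`

The two reactions drawn here belong to one class: read from left to right, each is a four-electron ring opening of a 2H-oxete.

Both reactions start from one four-membered ring of O2, C9, C8 and C4, in which O2 is joined to C4 and to C9 and a double bond links C9 to C8. In both, C9 carries a trifluoromethyl group, C8 carries one hydrogen, and C4 carries one hydrogen and the group that varies; C4 is the stereocentre of the ring. O2-C4 breaks and the ring opens. No bond forms between atoms that were apart. As drawn, O2-C9 rises to a double bond, C8-C4 rises to a double bond, and C9-C8 drops to a single bond. The one group that changes sits directly on C4, an end of the bond that breaks: a cyclopropyl ring in the cyclopropyl member and a phenyl ring in the phenyl member. Each product is an open-chain trifluoromethyl ketone. C9 is its carbonyl carbon and O2 its oxygen, and the double bond between C8 and C4 carries the varied group on C4, trans to C9 across that bond.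

The zero of both barriers is the reactant at its lowest located minimum; every barrier below is an electronic energy in the gas phase; which barrier is the lower is said only for gaps over 1.0 kcal/mol; no structure is optimised anew for either level: the geometries are those of B3LYP-D3(BJ)/def2-SVP. For the cyclopropyl member the barrier at B3LYP-D3(BJ)/def2-SVP is 17.5 kcal/mol, for the phenyl member it is 14.9 kcal/mol, a gap of 2.6 kcal/mol with the phenyl member as the lower. At B3LYP-D3(BJ)/def2-TZVP one finds a barrier of 15.1 kcal/mol for the cyclopropyl member and of 12.5 kcal/mol for the phenyl member; the gap is 2.6 kcal/mol, and the lower barrier is the phenyl member's. The barriers move by -2.4 kcal/mol for the cyclopropyl member and by -2.4 kcal/mol for the phenyl member between B3LYP-D3(BJ)/def2-SVP and B3LYP-D3(BJ)/def2-TZVP; the gap, the phenyl member's barrier less the cyclopropyl member's, stays at -2.6 kcal/mol: unchanged to the tenth. Taking the counted pairs of the class together, 368 pairs of 264 reactions, by size, the median move is 1.8 kcal/mol for a barrier and 0.3 kcal/mol for a gap, and eight gaps of ten move by 0.6 kcal/mol or less; where the gap is called at B3LYP-D3(BJ)/def2-SVP, in 296 pairs, the order holds at B3LYP-D3(BJ)/def2-TZVP in 291, turns in none and is too close to call in 5; this pair is one of those counted. Turning to a further pair of the class, the gap at B3LYP-D3(BJ)/def2-TZVP is estimated as the gap at B3LYP-D3(BJ)/def2-SVP, plus or minus 0.6 kcal/mol in eight cases of ten; a single barrier is another matter: its median move, 1.8 kcal/mol, is at least twice the gap's, 0.3 kcal/mol; none of these numbers says how accurate either level is. With 0.0 kcal/mol, the move of this pair's gap lies within the allowance of 0.6 kcal/mol; the pair's order holds: the phenyl member has the lower barrier at B3LYP-D3(BJ)/def2-SVP and at B3LYP-D3(BJ)/def2-TZVP.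

How often such an estimate holds was counted on some computed cases of the class; for further cases it may hold less often.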